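Student: How high is the barrier for `C/[CH:4]=[CH:9]/[CH:2]=[CH:3]/CO.NC(=O)[CH:5]=[CH2:8]>>C[C@@H:4]1[CH:9]=[CH:2][C@H:3](CO)[C@@H:5](C(N)=O)[CH2:8]1`, and how far does that number differ from level to level?

Tutor: Let us begin with the bonds. C4-C8 and C3-C5 form; these are the two new bonds. C4 and C3 are the ends of the diene chain C4, C9, C2, C3, where C4 carries the methyl group and C3 the hydroxymethyl group. C8 and C5 are the two carbons of the double bond in the partner, and C5 carries the carbamoyl group. C9-C2 rises to a double bond. C4-C9, C2-C3 and C8-C5 each drop to a single bond. The drawn product is thus a six-membered ring, with its remaining double bond between C9 and C2.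

The step drawn here, read from left to right, is a Diels-Alder reaction.

The saddle point of this step and the minima on both sides were optimised at B3LYP-D3(BJ)/def2-SVP. At the saddle point the reacting atoms form a ring of six atoms, and the shape is exo, with the carbamoyl group as the reference group. Every other level here is a single point on those geometries. Two questions are open now. How much energy does it take to reach that saddle point, and what does each further level make of the same structures?

What follows is electronic energy at B3LYP-D3(BJ)/def2-SVP in the gas phase, with each barrier counted from the separated molecules, wherever nothing else is named. In the calculation, reaching the saddle point means crossing an 8.1 kcal/mol barrier at B3LYP-D3(BJ)/def2-SVP in the gas phase, in electronic energy, above the separated molecules. For the whole step, the calculation finds a reaction energy of -46.0 kcal/mol at B3LYP-D3(BJ)/def2-SVP in the gas phase, in electronic energy, between the separate, relaxed molecules of the two sides.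

Take M06-2X/6-31G(d) next, as a single point. On those structures it yields a 10.9 kcal/mol barrier at M06-2X/6-31G(d)//B3LYP-D3(BJ)/def2-SVP in the gas phase, in electronic energy, above the separated molecules. For the whole step it yields a reaction energy of -52.1 kcal/mol at M06-2X/6-31G(d)//B3LYP-D3(BJ)/def2-SVP in the gas phase, in electronic energy, between the separate, relaxed molecules of the two sides. With B3LYP-D3(BJ)/def2-SVP as the reference, M06-2X/6-31G(d)//B3LYP-D3(BJ)/def2-SVP gives a barrier, counted from the separated molecules, that is 2.8 kcal/mol higher, in electronic energy in the gas phase.

Now turn to PBE0-D3(BJ)/def2-SVP, again as a single point. The saddle point here stands at a 6.6 kcal/mol barrier at PBE0-D3(BJ)/def2-SVP//B3LYP-D3(BJ)/def2-SVP in the gas phase, in electronic energy, above the separated molecules. The whole step comes to a reaction energy of -55.5 kcal/mol at PBE0-D3(BJ)/def2-SVP//B3LYP-D3(BJ)/def2-SVP in the gas phase, in electronic energy, between the separate, relaxed molecules of the two sides. With B3LYP-D3(BJ)/def2-SVP as the reference, PBE0-D3(BJ)/def2-SVP//B3LYP-D3(BJ)/def2-SVP gives a barrier, counted from the separated molecules, that is 1.5 kcal/mol lower, in electronic energy in the gas phase.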